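An acetyl group on oxygen and a methyl group on an imine nitrogen stand at the two ends of the reacting chain of the step `C/[N:3]=[CH:7]/[CH:5]=[C:9](/c1cc(F)cc(F)c1)[O:6][C:8](C)=O>>C[N:3](/[CH:7]=[CH:5]\[C:9](c1cc(F)cc(F)c1)=[O:6])[C:8](C)=O`. As drawn, from left to right, this step is a 1,5-shift of an acyl group from oxygen to nitrogen. The reactant is an enol acetate whose chain runs O6, C9, C5, C7, N3, with double bonds at C5-C9 and N3-C7 and a single bond at C7-C5. C9 carries a phenyl ring with fluorine on both meta positions, and C5 and C7 carry one hydrogen each. O6 is bonded to the acetyl carbon C8, which bears a methyl group and a doubly bonded oxygen. About the C5-C9 double bond, C7 and O6 are drawn on the same side; about the N3-C7 double bond, the methyl group on N3 and C5 are drawn on opposite sides. C8 passes from O6 to N3: the O6-C8 bond breaks and the N3-C8 bond forms. Along the chain, the C9-O6 bond rises to a double bond, C5-C9 drops to a single bond, C7-C5 rises to a double bond and N3-C7 drops to a single bond. In the product, N3 is an amide nitrogen and C9 a ketone carbon, and N3 and C9 are drawn on the same side of the C7-C5 double bond. The zero of every barrier is the reactant at its lowest located minimum; the level is B3LYP-D3(BJ)/def2-SVP throughout, and the kind of energy is electronic; a solvent model enters by single points alone, on the geometries optimised in the gas phase. This step's barrier stands at 7.5 kcal/mol in the gas phase and at 7.1 kcal/mol in a conductor-like polarizable continuum model of toluene: a change of -0.4 kcal/mol. Across the 155 steps counted in this class, the same change of medium shifts the barrier by -0.9 kcal/mol in the median, and by -1.5 kcal/mol to -0.2 kcal/mol in eight of ten; this step, itself counted, lies within that span. Should a further step of the class come up, the estimate of the barrier in the conductor-like model of toluene is the value in the gas phase less 0.9 kcal/mol, in most cases within 0.7 kcal/mol (so far does the span reach from its median); what the margin covers is the shift's spread among the counted steps, not a model's error; with 0.7 kcal/mol of margin on 0.9 kcal/mol, eight cases of ten share the sign of the shift, while its size runs from -1.5 kcal/mol to -0.2 kcal/mol. Taking this step as the case, 7.5 kcal/mol less 0.9 kcal/mol is 6.6 kcal/mol, and the calculation in the conductor-like model of toluene has 7.1 kcal/mol, so that 0.5 kcal/mol lies between the two, inside the margin; with nothing taken off the gap would be 0.4 kcal/mol: on this step the rule does worse than leaving the barrier as it is.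

How often such an estimate holds was counted on some computed cases of the class; for further cases it may hold less often.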